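`[CoH:4]<-1(<-[CH2:5]=[CH:2]1CO[C@]1(C(F)(F)F)c2c(c(ccc2NC(O1)=O)F)F)(<-[C-:6]#[O+])(<-[P:3](C)(C)c1ccccc1)<-[C-]#[O+]`

Next to the metal sit the hydride H4, the terminal alkene C2-C5 held side-on, the phosphorus atom P3 and the carbonyl carbon C6, all bonded to Co4. The whole step reads `[CoH:4]<-1(<-[CH2:5]=[CH:2]1CO[C@]1(C(F)(F)F)c2c(c(ccc2NC(O1)=O)F)F)(<-[C-:6]#[O+])(<-[P:3](C)(C)c1ccccc1)<-[C-]#[O+]>>[Co:4](<-[P:3](C)(C)c1ccccc1)([CH2:5][CH2:2]CO[C@@]1(C(F)(F)F)OC(Nc2c1c(F)c(cc2)F)=O)(<-[C-:6]#[O+])<-[C-]#[O+]`. What happens here is a hydride shift from cobalt to the inner carbon of a bound alkene. At the start Co4 bears dimethylphenylphosphine and two carbon monoxide ligands. C5 is the terminal methylene of the alkene, and C2 carries an ether arm that ends in a cyclic carbamate fused to a difluorobenzene ring, with a trifluoromethyl group on its quaternary ring carbon. That ring system takes no part in the step; the atoms that move are H4, C2 and C5, around Co4. Behind both energies and geometries stands the neural network potential OrbMol v2; OrbMol v2 was fitted to ωB97M-V/def2-TZVPD, and a small network taught at this level on like steps corrected geometries and energies alike.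

The drawing leaves several matters open. How does the alkene lie on the metal before the hydrogen moves? The alkene starts lined up with the bond from Co4 to H4. How are the ligands arranged around Co4, and does that arrangement survive the step? At the start P3 stands opposite H4 on Co4, and at the end it still stands opposite H4. Does the metal let go of the moving hydrogen once it reaches carbon? It is not drawn, but at the end H4 and C2 are still held by Co4, an agostic contact. Which spin state applies along the path? All three points were treated as singlets.

On the product side C5 is bonded to Co4 as an alkyl carbon, and C2 carries the former H4 as a new substituent. C2-H4 forms while Co4-H4 and Co4-C2 turn into an agostic contact. The moving hydrogen comes first among the lengths. C2-H4 is 1.60 Å at the saddle and 1.21 Å at the end. Co4-H4 goes from 1.48 Å through 1.50 Å at the transition state to 1.66 Å. The carbon framework comes next. At the saddle point Co4-C2 is 2.13 Å; it is 2.18 Å at the start and 2.15 Å at the end. Co4-C5 passes from 2.07 Å at the transition state to 1.97 Å at the end. C2-C5 is 1.37 Å at the start, 1.40 Å at the transition state and 1.48 Å at the end. The ligands that stay on the metal complete the picture. At the transition state Co4-P3 reads 2.16 Å; it is 2.18 Å at the start and 2.12 Å at the end. Co4-C6 passes from 1.76 Å through 1.78 Å in the transition state to 1.82 Å.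

The energies come last. Barriers are counted from the first minimum, as gas-phase electronic energy. The step passes over a barrier that comes to 2.5 kcal/mol. The path was followed from one initial conformer. The end minus the start is -0.5 kcal/mol, too little to call one the lower. One barrier of the step, forward or back, is near the error of the method. Zero-point energy is missing from the electronic energies, and a hydrogen moves in this step. Forms with the ligands rearranged were not computed. No other reactive group of the molecule was tried. The drawing fixed which carbon ends on cobalt, and the calculation did not choose it.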